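Which bonds have to be made, and which broken, in `Br[C:1]([CH:3]=[CH2:6])=[CH2:2].O=[N+]([O-])c1ccc(C[CH:5]=[O:4])cc1>>O=[N+]([O-])c1ccc(C[C@H:5]2[CH2:2][C:1](Br)=[CH:3][CH2:6][O:4]2)cc1`? Two new bonds form, C2-C5 and C6-O4. Of the drawn bonds, none comes apart entirely: C5-O4 drops to a single bond, C2-C1 and C3-C6 each drop to a single bond, and C1-C3 rises to a double bond. As drawn, from left to right, this step is a hetero-Diels-Alder reaction of a diene with a heterodienophile. In the product, C5, C2, C1, C3, C6 and O4 make up a six-membered ring, with the bromine still on C1 and the nitro-substituted benzyl group on C5.

The saddle point and the minima on both sides were optimised at B3LYP-D3(BJ)/def2-SVP in gas phase. At the saddle point the reacting atoms form a ring of six atoms, and the shape is exo. What has to be known now? How high is the barrier, what does each other level give on these structures, and how large is each difference?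

Before any barrier can be read, its terms must be fixed: energies are given in electronic energy at B3LYP-D3(BJ)/def2-SVP in the gas phase and a barrier is counted from the separated molecules, unless something else is named. The starting value is a 17.0 kcal/mol barrier at B3LYP-D3(BJ)/def2-SVP in the gas phase, in electronic energy, above the separated molecules. What remains once the dispersion term is taken out? The calculation has a 26.1 kcal/mol barrier at B3LYP/def2-SVP//B3LYP-D3(BJ)/def2-SVP in the gas phase, in electronic energy, above the separated molecules. What if the basis set alone is exchanged? That single point carries a 20.8 kcal/mol barrier at B3LYP-D3(BJ)/def2-TZVP//B3LYP-D3(BJ)/def2-SVP in the gas phase, in electronic energy, above the separated molecules. And if method and basis set are both exchanged? One such single point comes to a 17.8 kcal/mol barrier at PBE0-D3(BJ)/def2-TZVP//B3LYP-D3(BJ)/def2-SVP in the gas phase, in electronic energy, above the separated molecules. A second stands at a 23.5 kcal/mol barrier at ωB97X-D/def2-TZVP//B3LYP-D3(BJ)/def2-SVP in the gas phase, in electronic energy, above the separated molecules. A third has a 19.4 kcal/mol barrier at M06-2X/6-31G(d)//B3LYP-D3(BJ)/def2-SVP in the gas phase, in electronic energy, above the separated molecules.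

What of the product side? The starting value here is a reaction energy of -30.4 kcal/mol at B3LYP-D3(BJ)/def2-SVP in the gas phase, in electronic energy, between the separate, relaxed molecules of the two sides. Taking the dispersion term out leaves a reaction energy of -23.6 kcal/mol at B3LYP/def2-SVP//B3LYP-D3(BJ)/def2-SVP in the gas phase, in electronic energy, between the separate, relaxed molecules of the two sides. The exchanged basis set brings a reaction energy of -23.5 kcal/mol at B3LYP-D3(BJ)/def2-TZVP//B3LYP-D3(BJ)/def2-SVP in the gas phase, in electronic energy, between the separate, relaxed molecules of the two sides. The remaining single points come to a reaction energy of -33.7 kcal/mol at PBE0-D3(BJ)/def2-TZVP//B3LYP-D3(BJ)/def2-SVP in the gas phase, in electronic energy, between the separate, relaxed molecules of the two sides, a reaction energy of -29.9 kcal/mol at ωB97X-D/def2-TZVP//B3LYP-D3(BJ)/def2-SVP in the gas phase, in electronic energy, between the separate, relaxed molecules of the two sides and a reaction energy of -36.6 kcal/mol at M06-2X/6-31G(d)//B3LYP-D3(BJ)/def2-SVP in the gas phase, in electronic energy, between the separate, relaxed molecules of the two sides.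

How large, then, is each difference in the barrier, taken in the same order? The dispersion term has a piece of the barrier to itself: at B3LYP-D3(BJ)/def2-SVP, in electronic energy, the D3(BJ) dispersion term lowers the barrier, counted from the separated molecules, by 9.1 kcal/mol. Next comes the exchanged basis set: with B3LYP-D3(BJ)/def2-SVP as the reference, B3LYP-D3(BJ)/def2-TZVP//B3LYP-D3(BJ)/def2-SVP gives a barrier, counted from the separated molecules, that is 3.8 kcal/mol higher, in electronic energy in the gas phase. And the three single points with other methods? With B3LYP-D3(BJ)/def2-SVP as the reference, PBE0-D3(BJ)/def2-TZVP//B3LYP-D3(BJ)/def2-SVP moves the barrier, counted from the separated molecules, by no more than 0.8 kcal/mol, in electronic energy in the gas phase: the two values count as about the same. For the second of them, with B3LYP-D3(BJ)/def2-SVP as the reference, ωB97X-D/def2-TZVP//B3LYP-D3(BJ)/def2-SVP gives a barrier, counted from the separated molecules, that is 6.5 kcal/mol higher, in electronic energy in the gas phase. For the third, with B3LYP-D3(BJ)/def2-SVP as the reference, M06-2X/6-31G(d)//B3LYP-D3(BJ)/def2-SVP gives a barrier, counted from the separated molecules, that is 2.4 kcal/mol higher, in electronic energy in the gas phase.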